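`CC[C:3]#[C:6][CH2:5][O:1][S:7]C(C)(C)C`

The bonds to make and to break are C3-S7 and C5-O1, and the reaction as drawn is `CC[C:3]#[C:6][CH2:5][O:1][S:7]C(C)(C)C>>CC[C:3](=[C:6]=[CH2:5])[S@:7](C(C)(C)C)=[O:1]`. The step drawn here, read from left to right, is a [2,3]-sigmatropic rearrangement of a propargylic sulfenate to an allenyl sulfoxide. The reactant, the sulfenate, is an open chain. C3 carries an ethyl group and is triply bonded to C6; C6 is joined to the methylene carbon C5, C5 to O1, and O1 to S7, which carries a tert-butyl group. Along this chain, four bonds separate C3 from S7. The product, the sulfoxide, has an allene unit: C3, C6 and C5 stand in a row, joined by two double bonds, with C5 as the methylene end and C6 carrying no substituent. C3, at the other end of the allene, carries the ethyl group and S7. S7 is bonded to C3, to the tert-butyl group and to O1, and the drawing gives it a defined configuration. C3-S7 is a new bond, and C5-O1 is lost. C3-C6, triple in the reactant, is double in the product. C6-C5 rises to a double bond, and O1-S7 rises to a double bond. Reactant and product are isomers. One set of geometries, optimised at B3LYP-D3(BJ)/def2-SVP, serves both levels; by reaction energy is meant the difference between the reactant and the product, each at its lowest located minimum; the comparison is of electronic energies in the gas phase. For this step the calculation gives a reaction energy of -1.3 kcal/mol at M06-2X/def2-TZVP and of -3.5 kcal/mol at ωB97M-V/def2-TZVP; that is a shift of -2.2 kcal/mol. Within the class, over 138 counted steps, the median shift is -2.6 kcal/mol and eight of ten fall between -3.4 kcal/mol and -1.9 kcal/mol; this step, one of those counted, lies inside that span. With a further step of this class in hand, its reaction energy at M06-2X/def2-TZVP less 2.6 kcal/mol stands for the one at ωB97M-V/def2-TZVP, with a margin of 0.8 kcal/mol, that span's farthest reach from its median; it is the shift's spread that the margin measures: how near either level comes to the true value is another matter. For this step the rule yields -1.3 kcal/mol less 2.6 kcal/mol, that is -3.9 kcal/mol; the value computed at ωB97M-V/def2-TZVP is -3.5 kcal/mol, a gap of 0.4 kcal/mol, inside the margin; without the median shift the two values lie 2.2 kcal/mol apart.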